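`CC(=O)[N-:1][N+:8](C)=[CH2:7].C=CC[CH:2]=[CH2:4]`

Bonds that change in this step: C7-C4 forms and N1-C2 forms. C7-N8 drops to a single bond, and C4-C2 drops to a single bond. That is the whole bookkeeping for `CC(=O)[N-:1][N+:8](C)=[CH2:7].C=CC[CH:2]=[CH2:4]>>C=CC[C@H:2]1[N:1](C(C)=O)[N:8](C)[CH2:7][CH2:4]1`.

Reading the structures. In `CC(=O)[N-:1][N+:8](C)=[CH2:7]` the three reacting atoms sit in a row: N1 carries the negative formal charge and the acetyl group, N8 carries the positive formal charge and a methyl group, and C7 is the methylene end. In `C=CC[CH:2]=[CH2:4]` there are two terminal double bonds linked by one methylene group; only the C2, C4 double bond takes part, with C4 as its terminal carbon. The other vinyl unit stays as it is and ends up in the allyl group on C2. Joining the two ends of the three-atom unit to C4 and C2 closes a five-membered ring, so the product `C=CC[C@@H]1CCN(C)N1C(C)=O` holds two neighbouring nitrogens and three carbons in its ring. The saddle point found for this approach is the exo one.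

Questions for later me: how high is the barrier, and how far does that number depend on the level chosen for the energy? All structures were optimised once, and the other levels are single points on those structures. Convention for these notes: the level is B3LYP-D3(BJ)/def2-SVP in the gas phase and the energies are given in electronic energy, unless something else is named; a barrier is counted from the separated molecules.

At the geometry's own level the saddle point stands for a 5.4 kcal/mol barrier in electronic energy above the separated molecules at B3LYP-D3(BJ)/def2-SVP in the gas phase. The products come with a reaction energy of -50.2 kcal/mol in electronic energy between the separate, relaxed molecules of the two sides at B3LYP-D3(BJ)/def2-SVP in the gas phase.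

Next, same functional name with the triple-zeta basis set: the single points yield a 9.2 kcal/mol barrier in electronic energy above the separated molecules at B3LYP-D3(BJ)/def2-TZVP//B3LYP-D3(BJ)/def2-SVP in the gas phase. As for the shift, going from B3LYP-D3(BJ)/def2-SVP to B3LYP-D3(BJ)/def2-TZVP//B3LYP-D3(BJ)/def2-SVP, in electronic energy in the gas phase, raises the barrier, counted from the separated molecules, by 3.8 kcal/mol. On the product side this level has a reaction energy of -41.3 kcal/mol in electronic energy between the separate, relaxed molecules of the two sides at B3LYP-D3(BJ)/def2-TZVP//B3LYP-D3(BJ)/def2-SVP in the gas phase.

Then the third level, where the calculation finds an 11.1 kcal/mol barrier in electronic energy above the separated molecules at ωB97M-V/def2-TZVP//B3LYP-D3(BJ)/def2-SVP in the gas phase. The step comes out here with a reaction energy of -51.4 kcal/mol in electronic energy between the separate, relaxed molecules of the two sides at ωB97M-V/def2-TZVP//B3LYP-D3(BJ)/def2-SVP in the gas phase. Against the starting number, going from B3LYP-D3(BJ)/def2-SVP to ωB97M-V/def2-TZVP//B3LYP-D3(BJ)/def2-SVP, in electronic energy in the gas phase, raises the barrier, counted from the separated molecules, by 5.6 kcal/mol.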